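`c1ccc(-c2c[n:6][c:7]3n2nc[cH:5][c:9]3-[c:4]2[cH:1]ncc[c:3]2[CH3:8])cc1`

A pyridine ring is joined by a single bond, from its C4 to C9, to a fused bicycle, and the ring of the bicycle that holds N6 carries a phenyl ring at its far end. That outer ring shares C7 and a nitrogen atom with the ring holding C9, and the pyridine nitrogen stands next to C1. The structure is `c1ccc(-c2c[n:6][c:7]3n2nc[cH:5][c:9]3-[c:4]2[cH:1]ncc[c:3]2[CH3:8])cc1`. Start and end are drawn alike, and the moving part is the single bond C4-C9, about which the pyridine ring turns. The motion is the passage of two joined aromatic rings through a common plane. Of the four atoms beside the axis, C1 bears a hydrogen, C3 bears a methyl group, C5 bears a hydrogen and C7 belongs to a fused ring. In the flat form C3 lines up with C5, and C1 with C7. A second flat form, C3 beside C7, was left out. This answer sets out a forecast made from the drawing first, and the calculation after it. The geometries and energies were computed with a neural network potential named OrbMol v2.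

The forecaster began with the starting geometry, where the methyl group on C3 had to clear the hydrogen on C5, and judged that the rings twisted much as in an ortho-methyl biaryl. The open side beside C7, which lacked an ortho hydrogen, seemed to ease that twist a little, and conjugation between the electron-poor rings looked modest. For the flat form, the forecaster took the methyl group pressing on the C5 hydrogen as the main cost, as in a methylbiphenyl passing through planarity. The other side looked benign: the hydrogen on C1, acidified by the adjacent pyridine nitrogen, pointed towards C7 and N6 and met a lone pair rather than a hydrogen, which promised mild attraction. The splayed fused ring also seemed to let the pyridine lean towards that side, away from C5, and regained conjugation helped a little. On these grounds the forecaster placed the barrier somewhat below that of a plain methylbiphenyl.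

The calculation gives the geometry first and the energy after it. The potential mimics ωB97M-V with def2-TZVPD. The twist about C4-C9 reads 0° in the transition structure, against about 50° before the turn and about 55° after the turn. The torsion C3-C4-C9-C7 measures 180° in the transition state. Where C3 passes C5, H8···H5 closes to 1.97 Å in the transition state, and at the transition state, where C1 meets C7, H1···N6 is down to 2.04 Å. At the transition state C4-C9 stands at 1.49 Å; it is 1.48 Å before the turn and 1.48 Å after the turn. Before the turn the angle C4-C9-C7 is 120°, at the saddle point 123°, after the turn 120°. The zero is the first minimum, in gas-phase electronic energy. The molecule makes a climb of 6.4 kcal/mol to the saddle point. One starting conformer lies behind the barrier. The end lies at 0.1 kcal/mol against the start, which counts as level. Set against the forecast, the guess for the barrier, 6.0 kcal/mol, came out 0.4 kcal/mol too low. The guess for the twist at the start, 57°, lay about 7° too wide.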